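`N[C:3]1=[CH:5]O[CH2:4][CH2:6][NH:1]1`

An amino group sits on C3 and a ring oxygen on C5 in the structures of this step: `N[C:3]1=[CH:5]O[CH2:4][CH2:6][NH:1]1>>N/[C:3]([C@@H:5]1O[CH2:4]1)=[NH+:1]/[CH2-:6]`. This step is classed by the bonds that change in it: a carbon-carbon bond forms, a carbon-carbon bond breaks, a carbon-nitrogen single bond becomes a double bond and a carbon-carbon double bond becomes a single bond; the other members are steps that start from one molecule, taken from a public data set and computed anew, that share this pattern. The sorting looks at the changing bonds and at which of them share an atom, at nothing beyond in the molecule; the members hold up to 9 non-hydrogen atoms.

The reactant `N[C:3]1=[CH:5]O[CH2:4][CH2:6][NH:1]1` is a six-membered ring of four carbons, one oxygen and one nitrogen. C3 and C5 share the double bond of the ring. Besides that double bond, C3 carries the amino group and the ring nitrogen N1, which bears one hydrogen. C5 bears one hydrogen and the ring oxygen. This oxygen links C5 to C4, a methylene carbon. C4 is joined to C6, a second methylene carbon, and C6 is bonded to N1, which completes the ring. In the step, C4-C6 breaks and the six-membered ring opens. C4-C5 forms between the two carbons attached to the oxygen, and C3-C5 drops to a single bond. The product `[CH2-:6]/[NH+:1]=[C:3](/N)[C@H:5]1[CH2:4]O1` holds a new three-membered ring of C4, C5 and the oxygen, attached through C5 to C3. N1 now bears a positive formal charge and is drawn doubly bonded to C3. C6 is an open methylene end with a negative formal charge, attached to N1 alone.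

Both barriers count from the minimum at the reactant end of the path, at B3LYP-D3(BJ)/def2-SVP in the gas phase, with geometries and harmonic frequencies of that level; in this class one molecule passes through the saddle point. No vibration is ever at rest; what all of them keep at absolute zero is the zero-point energy, and its change enters the barrier. In electronic energy the barrier is 87.0 kcal/mol, with zero-point energy 83.3 kcal/mol: this step's correction comes to -3.7 kcal/mol. In the 36 steps counted for this class the median correction is -2.8 kcal/mol, four in five from -3.6 kcal/mol to -1.4 kcal/mol; this step's correction lies under that range. On a further step of the class take 2.8 kcal/mol off the electronic barrier and keep a margin of 1.4 kcal/mol: that held in at least four of five counted steps. Here: 84.2 kcal/mol with the median correction, 83.3 kcal/mol by the calculation: 0.9 kcal/mol apart, inside the margin; the margin is the longer of that range's two sides from the median, so a step beyond the end nearer the median can still lie inside it.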